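`C[c:8]1c(=O)o[cH:6][cH:7][cH:9]1.CO[C:2]#[CH:4]>>CO[C:2]1=[CH:4][C@H:6]2OC(=O)[C@:8]1(C)[CH:9]=[CH:7]2`

`C[c:8]1c(=O)o[cH:6][cH:7][cH:9]1.CS[C:2]#[CH:4]>>CS[C:2]1=[CH:4][C@@H:6]2OC(=O)[C@@:8]1(C)[CH:9]=[CH:7]2`

One class holds both reactions shown: taken from left to right as drawn, either one is a Diels-Alder reaction of a 2-pyrone with an alkyne.

The single change: where the methoxy member carries a methoxy group on C2, the methylthio member carries a methylthio group. On the left-hand side of each reaction stand two molecules: the same pyrone, a six-membered ring of five carbons and one oxygen with a methyl group on C8, and a terminal alkyne, C2 triple-bonded to C4, with the changed group on C2 and a hydrogen on C4. On the right-hand side stands one bicyclic lactone. The right-hand side has two bonds that the left-hand side lacks: C8-C2 and C6-C4. They close a new six-membered carbocycle of C2, C4, C6, C7, C9 and C8, and the lactone unit now bridges C8 and C6. No bond is gone outright. C2-C4 goes from triple to double. C8-C9 drops to a single bond, C7-C6 drops to a single bond, and C9-C7 rises to a double bond. The changed group sits directly on C2, an atom whose bonds change: on the left-hand side at one end of the triple bond, on the right-hand side on a ring alkene carbon bonded to C8 and C4.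

What is compared throughout is the electronic reaction energy in the gas phase; both reaction energies are defined alike: the difference between the separate, relaxed molecules of the two sides, with the left-hand side subtracted; the structures of reactants and products were optimised once, at B3LYP-D3(BJ)/def2-SVP, and both levels use them; lower means more negative or less positive, and a lower member is named only where the two differ by more than 1.0 kcal/mol.

At B3LYP/def2-SVP, -37.6 kcal/mol is computed as the reaction energy of the methoxy member, -24.9 kcal/mol as that of the methylthio member; the difference comes to 12.7 kcal/mol, and the lower value belongs to the methoxy member.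

The methoxy member's reaction energy at B3LYP-D3(BJ)/def2-SVP amounts to -46.0 kcal/mol, the methylthio member's to -35.2 kcal/mol, so that the methoxy member lies 10.8 kcal/mol lower.

On paper, the methylthio member's reaction forwards and the methoxy member's backwards add up to an exchange, whose energy is the methylthio member's reaction energy less the methoxy member's.

The shifts from B3LYP/def2-SVP to B3LYP-D3(BJ)/def2-SVP are -8.4 kcal/mol (the methoxy member) and -10.3 kcal/mol (the methylthio member); the difference was +12.7 kcal/mol and becomes +10.8 kcal/mol: a change of 1.9 kcal/mol.

For this class the count runs over 533 pairs, which draw on 315 reactions: by size, reaction energies shift by 8.9 kcal/mol in the median and differences change by 1.1 kcal/mol; eight in ten differences change by no more than 2.3 kcal/mol; for the 419 pairs that can be ranked at B3LYP/def2-SVP, the ranking at B3LYP-D3(BJ)/def2-SVP is the same in 364, reversed in 4 and too close to call in 51; that count includes this pair.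

If a further pair from the class is to be judged, the difference at B3LYP-D3(BJ)/def2-SVP can be put equal to the one at B3LYP/def2-SVP, a rule that is off by 2.3 kcal/mol or less eight times out of ten; the lower member stays the lower in 364 of 419 pairs that can be ranked; one reaction energy alone shifts by 8.9 kcal/mol in the median, at least double the 1.1 kcal/mol of a difference; what is measured is the change of level, not the error of either level.

This pair's own difference changes by 1.9 kcal/mol between the two settings, within the rule's 2.3 kcal/mol; the ranking is the same both times: the methoxy member lies lower at B3LYP/def2-SVP and at B3LYP-D3(BJ)/def2-SVP.

How often such an estimate holds was counted on some computed cases of the class; for further cases it may hold less often.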